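Here is the step on the page: `CO[C:7](=[O:2])[CH-:9][N+:4]#[C:1]C(C)C>>CO[c:7]1[o:2][c:1](C(C)C)[n:4][cH:9]1`. Start with what hangs on the open chain. C1 sits at one end, carries an isopropyl group and is drawn with a triple bond to N4. N4 bears the formal plus charge and is joined to C9. C9 has one hydrogen and the formal minus charge, and its other neighbour is C7. C7 is the carbonyl carbon of a methyl ester: it holds the methoxy group and the double bond to O2, the atom at the other end of the chain. Neither the isopropyl group nor the methoxy group is touched in the drawing.

The step drawn here, read from left to right, is a ring closure of a C-acyl nitrile ylide to an oxazole.

The product is a five-membered ring. One new bond closes it, C1-O2, and nothing has to break. The rest of the change is a reshuffling of bonds along the chain. C7-O2 drops to a single bond, C9-C7 rises to a double bond, and the triple bond C1-N4 ends as a double bond in the ring.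

As someone planning to make this ring, I want to know how close the two chain ends are when the top of the path is reached. The calculation has C1-O2 measuring 2.20 Å at the transition state, and C1-O2 measuring 1.38 Å at the product end of the path.

The bond orders are of Wiberg's kind, in the IAO basis and the charges are IAO charges, at B3LYP-D3(BJ)/def2-SVP.

How far has the new bond come by then? The computed structure shows a C1-O2 bond order of 0.25 at the transition state, and C1-O2 has made 21% of its change in bond order. What has happened along the chain at that point? The same structure carries a C9-C7 bond order of 1.21, a C1-N4 bond order of 2.07 and a C7-O2 bond order of 1.52.

Does either end of the new bond change its charge on the way up? C1 goes from a charge of 0.04 e on C1 at the reactant end of the path to a charge of 0.17 e on C1 at the transition state. O2 goes from a charge of -0.50 e on O2 at the reactant end of the path to a charge of -0.50 e on O2 at the transition state.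

Where does this point lie between the open chain and the ring, and is there anything to stop at on the way? The saddle point is early, and the path runs in one stage.

That leaves the two numbers a chemist at the bench asks for: how high is the climb, and where does the step end?

The setting, unless another is named: electronic energy, PBE0-D3(BJ)/def2-TZVP//B3LYP-D3(BJ)/def2-SVP, the gas phase, with a barrier measured from the minimum at the reactant end of the path.

The climb comes out as a 6.9 kcal/mol barrier at PBE0-D3(BJ)/def2-TZVP//B3LYP-D3(BJ)/def2-SVP in the gas phase, in electronic energy, above the minimum at the reactant end of the path.

The ring closure ends with a reaction energy of -25.3 kcal/mol at PBE0-D3(BJ)/def2-TZVP//B3LYP-D3(BJ)/def2-SVP in the gas phase, in electronic energy, between the minima at the two ends of the path.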